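Bonds to make and break in `C1C[C:2](=[O+:7][O-:3])C1.CC(C)(C)[OH:9]>>CC(C)(C)[O:9][C:2]1([O:7][OH:3])CCC1`: C2-O9 and O3-H9 form, and O9-H9 breaks. C2-O7 drops to a single bond. The step drawn here, read from left to right, is an addition of the O-H bond of a single water or alcohol molecule across a carbonyl oxide, computed in the gas phase. Partner A is `[O-:3][O+:7]=[C:2]1CCC1`, which bears C2, O3 and O7, and partner B is `CC(C)(C)[OH:9]`, which bears H9 and O9.

Start with what the drawing shows. Partner A has a four-membered ring. C2 is a ring atom and carries O7, and O7 carries O3; the formal plus charge sits on O7 and the formal minus charge on O3. In partner B, O9 bears H9 and a tert-butyl group. In the product, C2 holds both O9 and O7, and H9 has moved onto O3, at the end of the chain of two oxygens.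

That leaves several practical questions. Does the path have one stage or more? How long are the three bonds at the saddle point, and how far has each come? Which partner gives up charge? What does it cost to bend the two partners into shape?

On the first question, the path has a single stage. The optimised saddle point has C2-O9 at 1.99 Å and O3-H9 at 1.41 Å and O9-H9 at 1.09 Å at the transition state. For scale, the product has C2-O9 measuring 1.39 Å at the product end of the path and O3-H9 measuring 0.98 Å. Partner B starts out with O9-H9 measuring 0.99 Å at the reactant end of the path.

Lengths alone give no measure of progress, so bond orders come next. By bond order is meant the Wiberg bond order in the IAO basis, by charge the IAO charge, at B3LYP-D3(BJ)/def2-SVP. The saddle point carries C2-O9 with a bond order of 0.35 at the transition state and O3-H9 with a bond order of 0.31. Beside these stands O9-H9 with a bond order of 0.58, and then C2-O7 with a bond order of 1.35. What about the hydrogen on its way across? Along the path O3-H9 and O9-H9 change together, and at the transition state, O3-H9 and O9-H9 are about equally far along. On average the three forming and breaking bonds stand at 28% of their change in bond order at the transition state, and the saddle point is early.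

Now for the direction of charge flow. Partner B has given up 0.06 e of charge at the transition state, and partner A has taken up 0.06 e of charge at the transition state. The orbitals speak to this question as well: the gap from the HOMO of partner A to the LUMO of partner B at B3LYP-D3(BJ)/def2-SVP, 7.1 eV, is larger than the gap from the HOMO of partner B to the LUMO of partner A at B3LYP-D3(BJ)/def2-SVP, 5.4 eV.

The remaining questions concern energy. Here the level is ωB97M-V/def2-TZVP//B3LYP-D3(BJ)/def2-SVP in the gas phase, energies are told in electronic energy and a barrier is measured from the separated molecules, save where something else is named. What does the bending cost each partner? The electronic distortion energy of partner B at B3LYP-D3(BJ)/def2-SVP in the gas phase, 8.1 kcal/mol, is smaller than that of partner A, 14.0 kcal/mol. Against that bill stands an electronic interaction energy of -33.0 kcal/mol between the two distorted partners at the transition state at B3LYP-D3(BJ)/def2-SVP in the gas phase.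

How high is the step? The calculation gives a -6.7 kcal/mol barrier at ωB97M-V/def2-TZVP//B3LYP-D3(BJ)/def2-SVP in the gas phase, in electronic energy, above the separated molecules. Beside it stands a 7.9 kcal/mol barrier at ωB97M-V/def2-TZVP//B3LYP-D3(BJ)/def2-SVP in the gas phase, in electronic energy, above the complex of the two partners. The separated molecules first bind to a complex that lies 14.6 kcal/mol below them; the saddle point lies above that complex and below the separated molecules: hence the minus sign.

Where does the step end? In the calculation it ends with a reaction energy of -46.8 kcal/mol at ωB97M-V/def2-TZVP//B3LYP-D3(BJ)/def2-SVP in the gas phase, in electronic energy, between the separate, relaxed molecules of the two sides.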